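Let us start with what is drawn on the board: `O=c1o[cH:5][cH:3][cH:7][cH:4]1.O=C(C(F)(F)F)[CH:2]=[CH2:9]>>O=C1O[C@@H:5]2[CH:3]=[CH:7][C@H:4]1[C@@H:2](C(=O)C(F)(F)F)[CH2:9]2`. The ring `O=c1[cH:4][cH:7][cH:3][cH:5]o1` has C4 beside its carbonyl carbon and C5 beside its ring oxygen. The alkene partner brings C2, which carries the group, and the methylene end C9. Two bonds form, C4-C2 and C5-C9. In the second reaction we write the partner as `[CH2:9]=[CH:2]C1CC1`. The one change sits on C2, an atom that gains a bond: a trifluoroacetyl group in one member, a cyclopropyl group in the other.

We also have a blind forecast to think with. The forecaster reasoned that the trifluoroacetyl group should sharply pull down the acceptor level of the alkene and leave C9 short of electrons. The cyclopropyl group was thought to leave an essentially unactivated alkene. The forecaster expected the trifluoroacetyl member to have the lower barrier, and it guessed a figure for the gap.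

Energies are given in electronic energy at ωB97M-V/def2-TZVP//B3LYP-D3(BJ)/def2-SVP in the gas phase and a barrier is counted from the separated molecules, unless something else is named. The blind forecast that the trifluoroacetyl member would have the lower barrier holds: the barrier in electronic energy above the separated molecules at ωB97M-V/def2-TZVP//B3LYP-D3(BJ)/def2-SVP in the gas phase for the trifluoroacetyl member, 14.1 kcal/mol, is lower than that for the cyclopropyl member, 20.4 kcal/mol. On the size of the gap, the blind forecast of 6.0 kcal/mol for the gap by which the trifluoroacetyl member would lie below the other, both barriers taken in electronic energy above the separated molecules at ωB97M-V/def2-TZVP//B3LYP-D3(BJ)/def2-SVP in the gas phase, came out 0.3 kcal/mol too small, which counts as a hit. Setting the two members side by side, the barrier in electronic energy above the separated molecules at ωB97M-V/def2-TZVP//B3LYP-D3(BJ)/def2-SVP in the gas phase of the trifluoroacetyl member lies 6.3 kcal/mol below that of the cyclopropyl member.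

Now we take each transition state, one bond at a time. By bond order is meant the Wiberg bond order in the IAO basis, at B3LYP-D3(BJ)/def2-SVP. The group stands on C2. The next bond to ask about is C4-C2. In the optimised structures, C4-C2 at the transition state of the cyclopropyl member, 2.36 Å, is shorter than that bond at the transition state of the trifluoroacetyl member, 2.58 Å. For its bond order, the share of its change in bond order that C4-C2 has made at the transition state of the cyclopropyl member, 33%, is larger than that at the transition state of the trifluoroacetyl member, 22%.

Then we turn to the methylene end. The bond to ask about there is C5-C9. Here the calculation finds that C5-C9 at the transition state of the cyclopropyl member, 2.08 Å, is longer than that bond at the transition state of the trifluoroacetyl member, 1.95 Å. Its bond order adds that the share of its change in bond order that C5-C9 has made at the transition state of the trifluoroacetyl member, 52%, is larger than that at the transition state of the cyclopropyl member, 46%.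

Each member also has its own two bonds to compare. C5-C9 is further along than C4-C2 at the transition state of the trifluoroacetyl member, and C4-C2 at the transition state of the trifluoroacetyl member, 2.58 Å, is longer than C5-C9, 1.95 Å. C5-C9 at the transition state of the cyclopropyl member, 2.08 Å, is shorter than C4-C2, 2.36 Å. As for the position on the path, the transition state is early in both members.

Where does the step end? The reaction energy in electronic energy between the separate, relaxed molecules of the two sides at ωB97M-V/def2-TZVP//B3LYP-D3(BJ)/def2-SVP in the gas phase for the cyclopropyl member, -30.7 kcal/mol, and that for the trifluoroacetyl member, -29.8 kcal/mol, are about the same.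

Does the C5-C9 distance at the transition state go along with the barrier here? In this pair the lower barrier in electronic energy above the separated molecules at ωB97M-V/def2-TZVP//B3LYP-D3(BJ)/def2-SVP in the gas phase goes with the shorter C5-C9 distance at the transition state.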